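I start with what is drawn. In `Clc1cccc([C:5]#[N+:1][O-:7])c1` the carbon C5 carries the chlorophenyl ring and is tied to N1, which bears the oxide O7. In `COC(=O)[C:4]#[C:8]C(F)(F)F` the alkyne carbon C4 carries the methyl ester group and C8 carries the trifluoromethyl group. The product is `COC(=O)[c:4]1[o:7][n:1][c:5](-c2cccc(Cl)c2)[c:8]1C(F)(F)F`. So C5-C8 forms and O7-C4 forms, and an isoxazole ring closes. At the transition state the reacting atoms form a ring of five atoms.

Now an estimate without numbers. The forecaster reasoned that the alkyne, flanked by two withdrawing groups, would be a good partner for the carbon end of the dipole. It reasoned that this should pull the barrier below the usual range, while it expected the approach of the aryl-bearing carbon to the trifluoromethyl-bearing carbon to push it back up somewhat. The forecaster argued that two pi bonds would be traded for two sigma bonds and that an aromatic ring would come on top, so the step should release a great deal of energy.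

I need a convention before any energy: the level is ωB97M-V/def2-TZVP//B3LYP-D3(BJ)/def2-SVP in the gas phase and the energies are given in electronic energy, unless something else is named; a barrier is counted from the separated molecules. For the climb the calculation finds a barrier of 9.4 kcal/mol in electronic energy above the separated molecules at ωB97M-V/def2-TZVP//B3LYP-D3(BJ)/def2-SVP in the gas phase. The blind forecast of 12.0 kcal/mol for the barrier in electronic energy above the separated molecules at ωB97M-V/def2-TZVP//B3LYP-D3(BJ)/def2-SVP in the gas phase came out 2.6 kcal/mol too high. Next the energy of the whole step. The blind forecast of -65.0 kcal/mol for the reaction energy in electronic energy between the separate, relaxed molecules of the two sides at ωB97M-V/def2-TZVP//B3LYP-D3(BJ)/def2-SVP in the gas phase came out 22.8 kcal/mol too high.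

I go on through the kinds of energy. With zero-point energy, going from electronic energy to electronic energy with zero-point energy at B3LYP-D3(BJ)/def2-SVP in the gas phase moves the barrier, counted from the separated molecules, by 0.3 kcal/mol, which counts as about the same. For enthalpy, going from electronic energy to enthalpy at B3LYP-D3(BJ)/def2-SVP in the gas phase moves the barrier, counted from the separated molecules, by 0.2 kcal/mol, which counts as about the same. Free energy is the next kind, and going from electronic energy to free energy (harmonic, 1 atm) at B3LYP-D3(BJ)/def2-SVP in the gas phase raises the barrier, counted from the separated molecules, by 14.3 kcal/mol. With the other treatment of the low modes I get a barrier of 24.8 kcal/mol in free energy (low modes after Grimme, 1 atm) above the separated molecules at ωB97M-V/def2-TZVP//B3LYP-D3(BJ)/def2-SVP in the gas phase. The standard state of a free energy for dissolved species is a fixed concentration of one mole per litre for every species, in place of a fixed gas pressure. On that state I have a barrier of 21.9 kcal/mol in free energy (harmonic, 1 M) above the separated molecules at ωB97M-V/def2-TZVP//B3LYP-D3(BJ)/def2-SVP in the gas phase.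

Last, the starting point of the count. The two partners form a complex, and from it the same saddle point shows a barrier of 16.9 kcal/mol in electronic energy above the complex of the two partners at ωB97M-V/def2-TZVP//B3LYP-D3(BJ)/def2-SVP in the gas phase.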